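Start with what the drawing itself allows. In `C[C:2](=[C:9]=O)C(C)C` the carbon C2 carries a methyl group and an isopropyl group, and it is double-bonded to C9, the central carbon of the ketene, which bears the terminal oxygen. In `CC(C)[CH:8]=[O:3]` the carbonyl carbon C8 carries an isopropyl group and a hydrogen, and its oxygen is O3. The product `CC(C)[C@H:8]1[O:3][C:9](=O)[C@@:2]1(C)C(C)C` contains a four-membered ring with one oxygen in it and a carbonyl group on that ring. Comparing the two ends of the reaction, C2-C8 forms and C9-O3 forms, so two new bonds join the partners. C2-C9 drops to a single bond, and C8-O3 drops to a single bond. What remains open from the drawing is the timing and the cost.

From the structures one would expect C9 to be strongly electrophilic and C2 to be the nucleophilic end of the ketene. One would expect O3 to be the nucleophilic partner in the aldehyde and C8 the electrophilic one. The forecaster reasoned that O3 should therefore add to C9 first and that C2 should swing toward C8 only afterwards. The forecaster pictured a path in two stages, with a zwitterion-like stage that ring closure should end. The forecaster judged that the transition state should sit near the middle of the path, neither product-like nor reactant-like. The forecaster also expected the alkyl groups on the ketene to make C9 less electrophilic and to push the barrier up. The aldehyde oxygen should be only a modest nucleophile with no catalyst present.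

Each of these claims now needs a number, and each number needs a stated basis. Here energies are given in electronic energy at B3LYP-D3(BJ)/def2-SVP in the gas phase, unless something else is named, and a barrier is counted from the complex of the two partners. For how far a bond has changed, charges are IAO charges and bond orders are Wiberg bond orders in the IAO basis.

Where do the atoms stand near the reactant end of the stretch? In the calculation, at 1% of the stretch of the path in which the bonds change the electronic energy at B3LYP-D3(BJ)/def2-SVP in the gas phase is 16.4 kcal/mol above the complex of the two partners, with C2-C8 at 2.82 Å (bond order 0.03), C9-O3 at 2.25 Å (0.08). The next thing to establish is the place of the saddle point. The transition state lies at 29% of the stretch of the path in which the bonds change. What do the two new bonds look like at that place, and what is the energy there? The optimised path has this answer: at 29% of the stretch of the path in which the bonds change the electronic energy at B3LYP-D3(BJ)/def2-SVP in the gas phase is 28.6 kcal/mol above the complex of the two partners, with C2-C8 at 2.52 Å (bond order 0.27), C9-O3 at 1.71 Å (0.50). On the placing of the saddle point along the path, the blind forecast that the transition state would be central does not hold: judged by how far the bond changes have come, the transition state is early.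

How high is the climb, and does the figure depend on the method? The calculation gives a barrier in electronic energy above the complex of the two partners at B3LYP-D3(BJ)/def2-SVP in the gas phase that comes to 28.6 kcal/mol. Beside it stands a barrier in electronic energy above the complex of the two partners at ωB97M-V/def2-TZVP//B3LYP-D3(BJ)/def2-SVP in the gas phase that comes to 31.0 kcal/mol. The blind forecast of 28.0 kcal/mol for the barrier in electronic energy above the complex of the two partners at B3LYP-D3(BJ)/def2-SVP in the gas phase came out 0.6 kcal/mol too low, which counts as a hit.

How many stages does the path have? The blind forecast that the path would run in two stages does not hold: the path runs in one stage.

One question remains: do the two new bonds change together or one after the other? For the carbon-oxygen bond, C9-O3 is half changed at 30% of the stretch of the path in which the bonds change. For the carbon-carbon bond, C2-C8 is half changed at 41% of that stretch. The blind forecast that C9-O3 would change before C2-C8 along the path has the numbers leaning in its favour: they put C9-O3 ahead, though not by enough on every measure for a firm call.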